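In `O=c1o[cH:4][cH:5][cH:3][cH:2]1.O=C1C[C:1](=[CH2:6])C(=O)O1>>O=C1C[C@@:1]2(C(=O)O1)[C@H:2]1C(=O)O[C@H:4]([CH:5]=[CH:3]1)[CH2:6]2`, which bonds change, and how much does the barrier depend on how it is calculated?

Two bonds have to be made, C2-C1 and C4-C6, and none has to break. As drawn, from left to right, this step is a Diels-Alder reaction of a 2-pyrone with an alkene.

The pyrone `O=c1[cH:2][cH:3][cH:5][cH:4]o1` is a six-membered ring of five carbons and one oxygen. Its ring oxygen joins the carbonyl carbon to C4, and that carbonyl carbon also bears C2. Between these ends runs the chain C2, C3, C5, C4, drawn with double bonds C2-C3 and C5-C4 and a single bond C3-C5. Each of these four carbons carries one hydrogen. The two ends of the chain differ as drawn: C2 stands next to the carbonyl carbon, C4 next to the ring oxygen.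

The alkene `[CH2:6]=[C:1]1CC(=O)OC1=O` is a five-membered cyclic anhydride: two carbonyl carbons joined through the ring oxygen, with a ring methylene and C1 closing the ring. The double bond C1-C6 lies outside this ring. C6 is a terminal methylene with two hydrogens, while C1 carries one anhydride carbonyl carbon and the ring methylene.

The new bond C2-C1 joins the pyrone carbon beside the carbonyl to the substituted alkene carbon, and the new bond C4-C6 joins the pyrone carbon beside the ring oxygen to the methylene end. C3-C5 rises to a double bond. C2-C3, C5-C4 and C1-C6 each drop to a single bond.

The new ring in `O=C1C[C@@:1]2([CH2:6][C@H:4]3[CH:5]=[CH:3][C@@H:2]2C(=O)O3)C(=O)O1` is a six-membered carbocycle of C1, C2, C3, C5, C4 and C6, bridged between C2 and C4 by the lactone's carbonyl carbon and oxygen. C1 is now a spiro centre shared with the anhydride ring and bonded to four carbons, and C2 and C4 each keep one hydrogen.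

Both barriers are electronic energies in the gas phase, counted from the separated molecules, on geometries from B3LYP-D3(BJ)/def2-SVP. At B3LYP-D3(BJ)/def2-SVP this step's barrier is 10.6 kcal/mol, at B3LYP-D3(BJ)/def2-TZVP 15.4 kcal/mol: a move by +4.8 kcal/mol. In its class, 36 steps computed alike, the same change comes to +4.8 kcal/mol in the median and to between +3.5 kcal/mol and +6.1 kcal/mol in eight of ten: this step lies inside that span. Add the class's median to a barrier at B3LYP-D3(BJ)/def2-SVP: in eight of ten or more of these steps the sum lay within 1.3 kcal/mol of the barrier at B3LYP-D3(BJ)/def2-TZVP; on a next step of the class allow for as much. For this step too the sum came within the allowance: 15.4 kcal/mol, 0.0 kcal/mol from its barrier at B3LYP-D3(BJ)/def2-TZVP; without the median added the miss is 4.8 kcal/mol; this step is itself among the 36 steps counted.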